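Which bonds have to be made and broken in `CCOC(=O)[C:8]#[N+:5][S-:2].CC(C)(C)[C:3]#[CH:9]>>CCOC(=O)[c:8]1[n:5][s:2][c:3](C(C)(C)C)[cH:9]1`? As drawn, from left to right, this step is a 1,3-dipolar cycloaddition of a nitrile sulfide to an alkyne. Two bonds have to be made, C8-C9 and S2-C3. Nothing has to break outright: C8-N5 and C9-C3 stay as bonds between the same atoms, each drawn triple on the left and drawn as a ring bond on the right.

What are the two partners? One of them, `CCOC(=O)[C:8]#[N+:5][S-:2]`, offers a chain of three reacting atoms: C8, N5 and S2. C8 is triply bonded to N5, N5 carries a formal plus charge, and S2, at the end of the chain, carries a formal minus charge and has N5 as its one neighbour. C8 also bears an ethyl ester group, joined through the carbonyl carbon. The other partner, `[CH:9]#[C:3]C(C)(C)C`, is a terminal alkyne with its triple bond between C3 and C9. C9 bears one hydrogen, and C3 bears a tert-butyl group.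

Which end meets which? As drawn, C9, the end with the hydrogen, bonds to C8, the carbon with the ester group. C3, the end with the tert-butyl group, bonds to S2, the sulfur end of the chain.

What is new in the product, `CCOC(=O)[c:8]1[cH:9][c:3](C(C)(C)C)[s:2][n:5]1`? A five-membered ring, closed by the new bonds C8-C9 and S2-C3, with no formal charge on N5 or S2. In that ring C9 keeps its hydrogen and stands between C8 with the ester group and C3 with the tert-butyl group.

Both barriers are electronic energies in the gas phase, counted from the separated molecules, on geometries from B3LYP-D3(BJ)/def2-SVP. 2.5 kcal/mol at B3LYP-D3(BJ)/def2-SVP, 6.0 kcal/mol at B3LYP-D3(BJ)/def2-TZVP: this step's barrier moves by +3.5 kcal/mol between the two. Of its class 298 steps are computed alike: for them that move has a median of +2.4 kcal/mol, and eight of ten lie between +1.8 kcal/mol and +3.4 kcal/mol: this step lies over the upper end of that span. For a next step of this class computed alike: add the class's median to the barrier at B3LYP-D3(BJ)/def2-SVP and allow for 1.0 kcal/mol: so near the sum came to the barrier at B3LYP-D3(BJ)/def2-TZVP in eight of ten or more of these steps. For this step the sum is 4.9 kcal/mol and the barrier at B3LYP-D3(BJ)/def2-TZVP 6.0 kcal/mol: 1.1 kcal/mol apart, outside the allowance.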